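I look at the drawing first. Here is the cyclobutyl member: `C1CC(/[C:8]([CH3:3])=[CH:6]/[CH:5]=[O:2])C1>>C1CC([C:8](=[CH2:3])/[CH:6]=[CH:5]\[OH:2])C1`. C8 carries the methyl carbon C3, the cyclobutyl group and a double bond to C6. C5 sits next to C6 and holds the aldehyde oxygen O2. The 4-nitrophenyl member starts from `C/C(=C\C=O)c1ccc([N+](=O)[O-])cc1`, the 3-methoxyphenyl member from `COc1cccc(/C(C)=C/C=O)c1` and the isobutyl member from `C/C(=C\C=O)CC(C)C`. The same chain stands in all four.

Now the bonds. H3 moves from C3 to O2. H3-O2 forms. H3-C3 breaks. C3-C8 rises to a double bond, and C6-C5 rises to a double bond. C8-C6 drops to a single bond, and C5-O2 drops to a single bond. No bond to the varied group changes as drawn.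

That group sits on C8, right next to C3. I sort the members by the atom bound to C8. The 4-nitrophenyl and 3-methoxyphenyl members put a benzene ring carbon there. The nitro group stands para to C8. The methoxy group stands meta to it. The cyclobutyl and isobutyl members put a saturated carbon there: a ring carbon in the cyclobutyl member, a methylene in the isobutyl member.

What should the group do? The forecaster reasoned that H3 would leave C3 with protonic character. The forecaster argued that a group on C8 pulling electron density out of the chain should stabilise the transition state. The forecaster expected that the 4-nitrophenyl member would have the lowest barrier. The forecaster thought that the 3-methoxyphenyl member would come next, with its ring still conjugating with the chain. The forecaster judged that the two saturated groups would donate electron density and would sit higher. The forecaster reasoned that the cyclobutyl member should stay below the isobutyl member, helped by a slight pull from its ring carbon.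

Now I commit to numbers. Energies are given in electronic energy at ωB97M-V/def2-TZVP//B3LYP-D3(BJ)/def2-SVP in the gas phase, unless something else is named, and a barrier is counted from the reactant at its lowest located minimum. The barriers come next. The blind forecast that the barriers would rise in the order the 4-nitrophenyl member, the 3-methoxyphenyl member, the cyclobutyl member and the isobutyl member does not hold: in rising order of the barrier in electronic energy above the reactant at its lowest located minimum at ωB97M-V/def2-TZVP//B3LYP-D3(BJ)/def2-SVP in the gas phase: the 3-methoxyphenyl member, 28.3 kcal/mol; the isobutyl member, 29.6 kcal/mol, and the 4-nitrophenyl member, 29.9 kcal/mol, and the cyclobutyl member, 30.2 kcal/mol, about the same. Across the series I get a range of 1.9 kcal/mol between the lowest and the highest value of the barrier in electronic energy above the reactant at its lowest located minimum at ωB97M-V/def2-TZVP//B3LYP-D3(BJ)/def2-SVP in the gas phase in the series.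

Next question: what does the reaction energy do from member to member? In rising order of the reaction energy in electronic energy between the separate, relaxed molecules of the two sides at ωB97M-V/def2-TZVP//B3LYP-D3(BJ)/def2-SVP in the gas phase: the 3-methoxyphenyl member, 6.9 kcal/mol, and the 4-nitrophenyl member, 7.4 kcal/mol, about the same; the cyclobutyl member, 9.3 kcal/mol; the isobutyl member, 10.5 kcal/mol.

I turn to the saddle point itself. Where does H3 stand? The two members with a benzene ring show 1.24 Å for H3-O2 and 1.40 Å for H3-C3 at the transition state of the 4-nitrophenyl member and 1.24 Å for H3-O2 and 1.40 Å for H3-C3 at the transition state of the 3-methoxyphenyl member. The two saturated groups give 1.24 Å for H3-O2 and 1.41 Å for H3-C3 at the transition state of the cyclobutyl member and 1.24 Å for H3-O2 and 1.41 Å for H3-C3 at the transition state of the isobutyl member.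

Now the bond orders. The bond orders are of Wiberg's kind, in the IAO basis, at B3LYP-D3(BJ)/def2-SVP. On average the two forming and breaking bonds stand at 54% of their change in bond order at the transition state of the cyclobutyl member. For the nitro compound, on average the two forming and breaking bonds stand at 53% of their change in bond order at the transition state of the 4-nitrophenyl member.

How evenly do H3-C3 and H3-O2 change? I take the 3-methoxyphenyl member and see a synchronicity of 0.96 at the transition state of the 3-methoxyphenyl member. At the transition state of the 3-methoxyphenyl member, H3-C3 and H3-O2 are about equally far along.

Where on the path does that put the saddle point? The transition state is central in all four members.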